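Let us begin at the whiteboard with what the forecaster could see: the structures, the bonds that change and the question asked. Every number of the calculation stayed hidden from it. We write the step down for ourselves: `C[C@]1([C@@H](O1)/[CH:4]=[N:6]/c1ccc(F)cc1)CCC=C(C)C.C1OC[CH:3]=[C:7](C1)[N:5]1CCC[C@H]1[C:9]([OH:8])=O>>[C@H]1([C:9](=O)[O-:8])/[N+:5](CCC1)=[C:7]1\[C@H:3](COCC1)[C@H:4]([NH:6]c1ccc(F)cc1)[C@H]1[C@](O1)(CCC=C(C)C)C`. The change drawn is an addition of a proline enamine to an imine.

Let us read the drawing. On the left stands the substrate, with its imine carbon C4 next to the epoxide and its imine nitrogen N6 on the fluorinated aryl ring. Beside it stands the pyranone proline enamine, with N5 on C7, C7 doubly bonded to C3, and the acid proton H8 on O8. Three bonds are marked: C4-C3 forms, N6-H8 forms and H8-O8 breaks. On the right stands one molecule, an amine at N6, with a formal positive charge on N5, doubly bonded to C7, and a carboxylate at O8.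

The forecaster pictured C3 attacking C4 with the acid delivering H8 to N6. The forecaster reasoned that the charge separation of the zwitterion should be costly in the gas phase. It expected a fairly late transition state for that reason, with a tight forming C4-C3 bond. The forecaster reasoned that the imine nitrogen should be basic enough to claim H8 once charge built up at N6. It expected H8 to be stretched past a normal oxygen-hydrogen length and roughly shared with N6, leaning toward transfer. The forecaster assumed that a strong contact between the two partners should largely offset the intrinsic barrier. It concluded that the net electronic barrier should stay positive.

We turn to the energies. The scale is gas-phase electronic energy, from the isolated molecules. Behind both geometries and energies stands a neural network potential named OrbMol v2. For the whole step we have a -16.2 kcal/mol reaction energy, between the separate, relaxed molecules of both sides. The climb to the saddle point comes out as a 4.2 kcal/mol barrier; the blind forecast of 4.0 kcal/mol for the barrier was 0.2 kcal/mol too low. One starting conformer underlies the barrier.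

Now the new carbon-carbon bond. In the product we find C4-C3 of length 1.59 Å at the path's product end. The saddle point has C4-C3 at 2.46 Å at the saddle point; the forecast of 2.05 Å for C4-C3 proved 0.41 Å too short.

What about the bonds around it? Bond orders are of Wiberg's kind, by GFN2-xTB. On that scale the saddle point shows C4-C3 with a bond order of 0.21 in the transition state, beside C7-C3 with a bond order of 1.52 and N5-C7 with a bond order of 1.27. At the imine carbon and the carboxyl group we find C4-N6 with a bond order of 1.47 and O8-C9 with a bond order of 1.40.

That leaves the proton. The reactant has H8-O8 measuring 0.99 Å in the path's first minimum, and the product has an N6-H8 distance of 1.02 Å at the product end of the path. Around H8 the saddle point has N6-H8 with a bond order of 0.78 in the transition state and H8-O8 with a bond order of 0.10. The same structure places the proton at an N6-H8 distance of 1.06 Å in the transition structure. The acid side has H8-O8 measuring 1.62 Å at the transition state; the forecast of 1.20 Å for H8-O8 turned out 0.42 Å too short. The potential imitates ωB97M-V in def2-TZVPD. A fit to DFT on steps of this kind lowered the energy of the saddle point by three tenths of a kcal/mol. Zero-point energy is not part of the electronic energies, and a hydrogen moves in this step.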